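The bonds to make and break, read off `CC[C:5]1=[C:2](OC)[CH2:3][S:6](=O)(=O)[CH2:1]1>>CC[C:5]([C:2](OC)=[CH2:3])=[CH2:1].O=[S:6]=O`: C3-S6 and C1-S6 both break, and S6 leaves with its two oxygens as sulfur dioxide; no pair of atoms becomes newly joined. The starting material is a cyclic sulfone, a five-membered ring with one sulfur and four carbons. Sulfur S6 carries two doubly bonded oxygens and sits between two methylene carbons, C1 and C3. The other two ring carbons, C5 and C2, share the ring's double bond; C5 carries an ethyl group and is joined to C1, and C2 carries a methoxy group and is joined to C3. The carbon skeleton opens into a chain: C3-C2 rises to a double bond, C5-C1 rises to a double bond, and C2-C5 drops to a single bond. The new diene has C1 and C3 as its two methylene ends, each now bearing a double bond in place of its bond to sulfur.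

34 reactions that we have computed ourselves make up a card (a summary in numbers, counted over reactions of one class) of this reaction's class: each is, as drawn, a cheletropic loss of sulfur dioxide from a 3-sulfolene to a diene; without exception they start from a 3,4-disubstituted 3-sulfolene with a chloro, methoxy, methoxycarbonyl or trifluoromethyl group on a double-bond carbon of the ring; each holds 9 to 13 non-hydrogen atoms in all. Among the card's reactions the group on the other double-bond carbon changes. Electronic energies throughout, at ωB97M-V/def2-TZVP//B3LYP-D3(BJ)/def2-SVP in the gas phase; barriers are measured from the minimum at the reactant end of the path. The card's barriers: median 33.9 kcal/mol; eight in ten from 30.8 kcal/mol to 35.3 kcal/mol. Tried on its own members, each left out in turn, the median of the others misses the calculated barrier by 1.7 kcal/mol on the mean; 68% of these estimates lie within two kcal/mol. This reaction's own estimate, made without it, is 34.0 kcal/mol. Computed for this reaction itself, the barrier is 30.9 kcal/mol. This barrier lies at the lower edge of the span in which eight of ten of the card's barriers lie, within 0.1 kcal/mol of that end. By 3.1 kcal/mol the estimate is too high: a miss larger than the card's mean error, 1.7 kcal/mol. The card tells the two breaking bonds by their length: in each of its reactions the shorter one and the longer one; at the saddle point, the shorter breaking bond (C3-S6 here): between 2.07 Å and 2.23 Å in eight of ten of the card's reactions, 2.20 Å by the card's estimate, 2.09 Å in the calculation; the longer breaking bond (C1-S6 here): between 2.36 Å and 2.42 Å in eight of ten of the card's reactions, 2.40 Å by the card's estimate, 2.37 Å in the calculation.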